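Student: How high is the barrier for closing `C/N=C(/C)CC(N)=O` to `CN1O[C@@]2(N)C[C@@]12C`, and what does the transition state look like?

Tutor: Let me answer by way of a forecaster who saw only the structures. The forecaster thought of a ring closure in which the imine double bond and the amide carbonyl add across each other. You can follow this on the labelled reaction, `C/[N:5]=[C:7](/C)C[C:6](N)=[O:2]>>C[N:5]1[O:2][C@@:6]2(N)C[C@@:7]12C`. C6-C7 forms and N5-O2 forms, and the four reacting atoms make a ring of four. C6 and C7 are already joined through one methylene carbon, so the new carbon-carbon bond also closes a three-membered ring. The two small rings share an edge in the product.

Now the reasoning toward the guesses. The forecaster judged that the product should lie very high in energy. It reasoned that the conjugation of the amide and of the imine would be given up (a mistake for the imine, which is not conjugated and has only its π bond to lose), and that a weak single bond between two heteroatoms would replace a strong carbonyl double bond. The forecaster held that the amino group and the two methyl groups would do nothing to ease the closure. It reasoned that a closure of this type would lack a good orbital pathway, so the barrier was expected to be very high. With the step expected to cost so much energy, the transition state should come late and should look distorted toward the product. For the lengths, the forecaster argued that the one-carbon tether would hold the two carbons close, so their distance was expected to be that of a stretched single bond. It expected the nitrogen-oxygen distance to be somewhat shorter, since it pictured nitrogen as further pyramidalized.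

Then to the calculation, geometry to begin with. The saddle point it locates has a single imaginary frequency of 1010i cm-1, and it shows 1.83 Å for C6-C7 and 1.73 Å for N5-O2 at the transition state. For scale, the calculation gives C6-C7 at 1.50 Å at the product end of the path and N5-O2 at 1.48 Å.

How far have the bonds come at that point? A word on definitions is needed here: charges are IAO charges and bond orders are Wiberg bond orders in the IAO basis, at B3LYP-D3(BJ)/def2-SVP. By that count, C6-C7 stands at 50% of its change in bond order at the transition state, and N5-O2 stands at 66% of its change in bond order. As an average, the two forming bonds have made 58% of their change in bond order on average. The two old double bonds appear as C7-N5 with a bond order of 1.15 and C6-O2 with a bond order of 1.12. On the shape of the path, along the path the bonds change in one stage.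

Now your question about the height. The convention is this: the level is ωB97M-V/def2-TZVP//B3LYP-D3(BJ)/def2-SVP in the gas phase and the energies are given in electronic energy, unless something else is named; a barrier is counted from the minimum at the reactant end of the path. The calculation gives a barrier of 107.1 kcal/mol in electronic energy above the minimum at the reactant end of the path at ωB97M-V/def2-TZVP//B3LYP-D3(BJ)/def2-SVP in the gas phase. For the step as a whole it gives a reaction energy of 77.7 kcal/mol in electronic energy between the minima at the two ends of the path at ωB97M-V/def2-TZVP//B3LYP-D3(BJ)/def2-SVP in the gas phase.

That leaves the guesses, one at a time. On the height of the climb, the blind forecast of 70.0 kcal/mol for the barrier in electronic energy above the minimum at the reactant end of the path at ωB97M-V/def2-TZVP//B3LYP-D3(BJ)/def2-SVP in the gas phase came out 37.1 kcal/mol too low. On where the saddle point stands along the path, the blind forecast that the transition state would be late does not hold: the transition state is central. On the carbon-carbon distance, the blind forecast of 2.02 Å for C6-C7 at the transition state came out 0.19 Å too long. On the nitrogen-oxygen distance, the forecast of 1.85 Å for N5-O2 came out 0.12 Å too long, which counts as a hit.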